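In `COC(=O)[N:4]=[N+:7]=[N-:8].CCO[C:6](C)=[CH2:3]>>CCO[C@@:6]1(C)[N:8]=[N:7][N:4](C(=O)OC)[CH2:3]1`, C6 of the alkene carries an ethoxy group and a methyl group, C3 is a bare methylene end, and N4 of the azide carries an ester group. The step drawn here, read from left to right, is a 1,3-dipolar cycloaddition of an azide to an alkene. The product is a ring of five atoms, C3, C6, N8, N7 and N4, closed by the new bonds N4-C3 and N8-C6.

What can be claimed before any calculation? The forecaster reasoned that the ethoxy group would push electron density onto C3. It reasoned that the ester group would lower the acceptor orbital of the azide. Positive charge on C6 should be stabilised by the ethoxy oxygen and the methyl group. The forecaster expected that to keep the barrier down. Distorting the linear azide and building a quaternary centre at C6 should cost something in return. The forecaster reasoned that two pi bonds would give way to two new sigma bonds in a clearly exothermic step. Losing the enol ether conjugation should take a little of that back.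

How high is the saddle point, then? The terms need fixing first: unless something else is named, an energy here is an electronic energy at ωB97M-V/def2-TZVP on geometries from B3LYP-D3(BJ)/def2-SVP in the gas phase and a barrier is counted from the separated molecules. The saddle point stands at a barrier of 26.7 kcal/mol at ωB97M-V/def2-TZVP//B3LYP-D3(BJ)/def2-SVP in the gas phase, in electronic energy, above the separated molecules. The blind forecast of 17.0 kcal/mol for the barrier in electronic energy above the separated molecules at ωB97M-V/def2-TZVP//B3LYP-D3(BJ)/def2-SVP in the gas phase came out 9.7 kcal/mol too low.

That figure is bare electronic energy, so what do the vibrations add? The next figure is a barrier of 27.3 kcal/mol at ωB97M-V/def2-TZVP//B3LYP-D3(BJ)/def2-SVP in the gas phase, in electronic energy with zero-point energy, above the separated molecules. Enthalpy brings a barrier of 27.0 kcal/mol at ωB97M-V/def2-TZVP//B3LYP-D3(BJ)/def2-SVP in the gas phase, in enthalpy, above the separated molecules. Free energy brings a barrier of 39.3 kcal/mol at ωB97M-V/def2-TZVP//B3LYP-D3(BJ)/def2-SVP in the gas phase, in free energy (harmonic, 1 atm), above the separated molecules.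

Can the soft vibrations be trusted as harmonic? The treatment after Grimme gives each vibration an entropy between that of a harmonic oscillator and that of a free rotor, closer to the rotor the softer the vibration, while zero-point energy and enthalpy stay harmonic. It yields a barrier of 40.6 kcal/mol at ωB97M-V/def2-TZVP//B3LYP-D3(BJ)/def2-SVP in the gas phase, in free energy (low modes after Grimme, 1 atm), above the separated molecules. The other standard state gives a barrier of 37.4 kcal/mol at ωB97M-V/def2-TZVP//B3LYP-D3(BJ)/def2-SVP in the gas phase, in free energy (harmonic, 1 M), above the separated molecules and a barrier of 38.7 kcal/mol at ωB97M-V/def2-TZVP//B3LYP-D3(BJ)/def2-SVP in the gas phase, in free energy (low modes after Grimme, 1 M), above the separated molecules.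

Must the count start from the separated molecules? The two partners also form a complex, and from there the calculation has a barrier of 33.8 kcal/mol at ωB97M-V/def2-TZVP//B3LYP-D3(BJ)/def2-SVP in the gas phase, in electronic energy, above the complex of the two partners. The same zero in free energy has a barrier of 34.3 kcal/mol at ωB97M-V/def2-TZVP//B3LYP-D3(BJ)/def2-SVP in the gas phase, in free energy (harmonic, 1 atm), above the complex of the two partners.

How far apart do the two zeros lie? Counted from the complex of the two partners the barrier in electronic energy at B3LYP-D3(BJ)/def2-SVP in the gas phase is 10.4 kcal/mol higher than counted from the separated molecules. The depth of the complex is no sharp number here: in a double-zeta basis close partners borrow each other's basis functions, and that lowers both the complex and the transition state by a few kcal/mol against the separated molecules.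

What remains is where the step leads. The path ends with a -20.5 kcal/mol reaction energy at ωB97M-V/def2-TZVP//B3LYP-D3(BJ)/def2-SVP in the gas phase, in electronic energy, between the minima at the two ends of the path. The geometry method has a -15.0 kcal/mol reaction energy at B3LYP-D3(BJ)/def2-SVP in the gas phase, in electronic energy, between the minima at the two ends of the path. The last figure is a -28.3 kcal/mol reaction energy at ωB97M-V/def2-TZVP//B3LYP-D3(BJ)/def2-SVP in the gas phase, in electronic energy, between the separate, relaxed molecules of the two sides. The blind forecast of -30.0 kcal/mol for the reaction energy in electronic energy between the separate, relaxed molecules of the two sides at ωB97M-V/def2-TZVP//B3LYP-D3(BJ)/def2-SVP in the gas phase came out 1.7 kcal/mol too low, which counts as a hit.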